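Start with what the drawings show. The first partner, `C1CC1[C:5]#[N+:9][O-:8]`, is a nitrile oxide: C5 carries a cyclopropyl ring on one side and is triply bonded to N9 on the other, N9 bears the formal positive charge, and O8 at the end of the chain bears the negative one. The second partner, `CS[CH:1]=[CH2:2]`, is a vinyl sulfide. Its C1 holds the methylthio group and one hydrogen, while C2 is the plain methylene end. The product, `CS[C@H:1]1[O:8][N:9]=[C:5](C2CC2)[CH2:2]1`, is a five-membered ring in which O8 sits next to the sulfur-bearing carbon and the cyclopropyl carbon sits next to the methylene.

Reading reactants against product, two new bonds are needed. C5-C2 forms, and O8-C1 forms. The triple bond C5-N9 drops to a double bond, and C2-C1 drops to a single bond. The five reacting atoms make up the ring at the transition state.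

That leaves several things open. How high is the climb? Where on the path does the top lie? Do the two new bonds close together or one after the other?

Two conventions are needed to follow the path. On bonding, the bond orders are of Wiberg's kind, in the IAO basis. On energies, barriers are counted from the complex of the two partners; unless something else is named they are given in electronic energy, in the gas phase, at B3LYP-D3(BJ)/def2-SVP.

Begin at the reactant end and look at the two gaps, carbon to carbon and oxygen to carbon. In the calculation, at 3% of the stretch of the path in which the bonds change the electronic energy at B3LYP-D3(BJ)/def2-SVP in the gas phase is 11.7 kcal/mol above the complex of the two partners, with C5-C2 at 2.51 Å (bond order 0.07), O8-C1 at 2.71 Å (0.05).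

The next thing to look for is the top of the hill. The computed path has a barrier of 16.2 kcal/mol in electronic energy above the complex of the two partners at B3LYP-D3(BJ)/def2-SVP in the gas phase. A second energy on the same geometry gives a barrier of 18.0 kcal/mol in electronic energy above the complex of the two partners at ωB97M-V/def2-TZVP//B3LYP-D3(BJ)/def2-SVP in the gas phase. As for its place, the transition state comes at 27% of the stretch of the path in which the bonds change.

Beyond the top, look again at the same two contacts, and ask whether the ring is closed at both ends. On the product side, at 76% of the stretch of the path in which the bonds change the electronic energy at B3LYP-D3(BJ)/def2-SVP in the gas phase is 10.7 kcal/mol below the complex of the two partners, with C5-C2 at 1.57 Å (bond order 0.92), O8-C1 at 1.97 Å (0.61).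

What remains is the question of sequence between the carbon end and the oxygen end of the nitrile oxide. Following each bond over the whole stretch, C5-C2 reaches half of its change at 37% of the stretch of the path in which the bonds change, while O8-C1 reaches half of its change at 61% of that stretch. The verdict of the calculation is that along the path O8-C1 lags behind C5-C2.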